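What does the transition state of this step look like, and how hard is it to reach: `CC[N:5]=[N+:6]=[N-:4].CN(C)/[CH:3]=[CH:1]/C#N>>CC[N:5]1[N:6]=[N:4][C@@H:3](N(C)C)[C@@H:1]1C#N`?

Let us go through it the way somebody would with only the drawing in hand. The forecaster reasoned that the two substituents on the alkene would polarise its double bond. It reasoned that the dimethylamino group would push electron density through that bond and that the cyano group would reinforce the push. The forecaster concluded that C1 would be the nucleophilic carbon and C3 the electron-poor one. On the azide the forecaster judged that N4 would be the electrophilic end and N5 the more nucleophilic end.

As drawn, from left to right, this step is a 1,3-dipolar cycloaddition of an azide to an alkene.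

Partner A is `CC[N:5]=[N+:6]=[N-:4]`, which bears N4, N5 and N6, and partner B is `CN(C)/[CH:3]=[CH:1]/C#N`, which bears C1 and C3.

Now read the drawing slowly. N5 carries the ethyl group, N6 is the middle nitrogen and N4 is the terminal one. C3 carries the dimethylamino group and C1 carries the cyano group. Two bonds form, N5-C1 and N4-C3, so a five-membered ring of N5, N6, N4, C3 and C1 closes. C1-C3 drops to a single bond, and so does N5-N6.

The forecaster concluded that this pairing would join electrophile to electrophile and nucleophile to nucleophile. It reasoned that such a mismatch would largely cost the step its charge-transfer stabilization and would push the barrier up. It also reasoned that the strong donor would raise the orbital energy of the alkene and keep the barrier from becoming prohibitive. The forecaster expected a balanced transition state because neither bond would have a clear polar advantage. It expected N4-C3 to be slightly more advanced and so a little shorter than N5-C1. The forecaster concluded that the transition state would sit in the middle of the path.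

Now take the calculation one item at a time, beginning with the geometry of the saddle point. The optimised structure has N5-C1 at 2.02 Å at the transition state. The forecast of 2.28 Å for N5-C1 came out 0.26 Å too long. On the side of the terminal nitrogen, the same structure has N4-C3 at 2.09 Å. The forecast of 2.15 Å for N4-C3 came out 0.06 Å too long, which counts as a hit. Side by side, N5-C1 at the transition state, 2.02 Å, is shorter than N4-C3, 2.09 Å. The forecast that N4-C3 would be the shorter of the two does not hold. For scale, the closed ring at the end of the path brings N5-C1 at 1.46 Å at the product end of the path and N4-C3 at 1.50 Å.

Lengths are one measure, and bond orders are another. For what comes next, bond orders are Wiberg bond orders in the IAO basis and charges are IAO charges, at B3LYP-D3(BJ)/def2-SVP. The two new bonds carry a bond order of 0.41 for N5-C1 at the transition state and a bond order of 0.40 for N4-C3. The bonds already present in the two molecules show a bond order of 1.40 for N5-N6, a bond order of 1.29 for C1-C3 and a bond order of 2.01 for N6-N4. N5-C1 and N4-C3 are about equally far along at the transition state, and on average the two forming bonds stand at 42% of their change in bond order at the transition state. Along the path the bonds change in one stage. The blind forecast that the transition state would be central holds: this is a central transition state.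

Next, look at the electrons. Two atoms of the new N5-C1 link deserve a look. The calculation has N5 with a charge of -0.29 e at the reactant end of the path, and then N5 with a charge of -0.18 e at the transition state. Its carbon end has C1 with a charge of -0.32 e at the reactant end of the path, and then C1 with a charge of -0.18 e at the transition state. Across the whole of each molecule, partner B has given up 0.08 e of charge at the transition state, and partner A has taken up 0.08 e of charge at the transition state. The frontier orbitals belong here too. Partner A has the HOMO of partner A at -7.0 eV at B3LYP-D3(BJ)/def2-SVP and the LUMO of partner A at -0.7 eV at B3LYP-D3(BJ)/def2-SVP. Partner B has the HOMO of partner B at -5.9 eV at B3LYP-D3(BJ)/def2-SVP and the LUMO of partner B at -0.4 eV at B3LYP-D3(BJ)/def2-SVP. Between the two molecules, the gap from the HOMO of partner A to the LUMO of partner B at B3LYP-D3(BJ)/def2-SVP, 6.5 eV, is larger than the gap from the HOMO of partner B to the LUMO of partner A at B3LYP-D3(BJ)/def2-SVP, 5.2 eV.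

That leaves the energies. The setting, unless another is named: free energy (harmonic, 1 atm), ωB97X-D/def2-TZVP//B3LYP-D3(BJ)/def2-SVP, the gas phase, with a barrier measured from the separated molecules. Pulling the two molecules into their saddle-point shapes has a price, and the electronic distortion energy of partner B at B3LYP-D3(BJ)/def2-SVP in the gas phase, 13.7 kcal/mol, is smaller than that of partner A, 29.0 kcal/mol. The 29.0 kcal/mol of electronic energy to distort partner A, the 13.7 kcal/mol of electronic energy to distort partner B and the electronic interaction energy of -22.1 kcal/mol between them add up to the barrier of 20.6 kcal/mol in electronic energy above the separated molecules at B3LYP-D3(BJ)/def2-SVP in the gas phase. Across the whole step, the calculation has a reaction energy that comes to 2.2 kcal/mol between the separate, relaxed molecules of the two sides, in free energy (harmonic, 1 atm) at ωB97X-D/def2-TZVP//B3LYP-D3(BJ)/def2-SVP in the gas phase. For the climb to the saddle point, it arrives at a 42.9 kcal/mol barrier above the separated molecules, in free energy (harmonic, 1 atm) at ωB97X-D/def2-TZVP//B3LYP-D3(BJ)/def2-SVP in the gas phase. The blind forecast of 27.0 kcal/mol for the barrier in free energy (harmonic, 1 atm) above the separated molecules at ωB97X-D/def2-TZVP//B3LYP-D3(BJ)/def2-SVP in the gas phase came out 15.9 kcal/mol too low.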